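`O=[c:6]1[o:4][c:5](-c2ccc(Cl)cc2)[n:3][s:2]1>>O=[C:6]=[O:4].Clc1ccc([C:5]#[N+:3][S-:2])cc1`

`COC(=O)C[c:5]1[n:3][s:2][c:6](=O)[o:4]1>>COC(=O)C[C:5]#[N+:3][S-:2].O=[C:6]=[O:4]`

One class holds both reactions shown: taken from left to right as drawn, either one is a loss of carbon dioxide from a 1,3,4-oxathiazol-2-one to a nitrile sulfide.

One group is changed between the two structures: where the 4-chlorophenyl member has a 4-chlorophenyl ring, the (methoxycarbonyl)methyl member has a (methoxycarbonyl)methyl chain. On the left-hand side of each reaction stands one molecule, a five-membered ring running S2, C6, O4, C5, N3 and back to S2, with a carbonyl oxygen on C6. On the right-hand side stand two molecules: carbon dioxide, built from C6, O4 and that carbonyl oxygen, and a nitrile sulfide, the open chain C5, N3, S2. In both reactions C5-O4 is lost and S2-C6 is lost, which opens the ring. The right-hand side has C5-N3 as a triple bond, with a positive charge on N3 and a negative charge on S2, and it has C6-O4 as a double bond. The changed group sits on C5 on both sides, directly on an atom whose bonds change. In the 4-chlorophenyl member a ring carbon is the atom bonded to C5, and the chlorine stands para to that carbon. In the (methoxycarbonyl)methyl member a methylene carbon is bonded to C5, and the ester group stands next along the chain.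

Reaction energies are ranked with their signs, the more negative being the lower, and not ranked at 1.0 kcal/mol or less apart; neither kind of energy has structures of its own: structures and harmonic frequencies are those of B3LYP-D3(BJ)/def2-SVP; the four reaction energies are computed at B3LYP-D3(BJ)/def2-SVP for the gas phase; right-hand side less left-hand side, taken between the separate, relaxed molecules of the two sides: that is either member's reaction energy; the conditions behind a free energy are an ideal gas at 1 atm for each molecule, and 298.15 K; where one molecule becomes two, vibration is traded for the free motion of a further molecule, and the entropy so gained puts the reaction energy in free energy below the electronic one. In electronic energy, 14.8 kcal/mol is computed as the reaction energy of the 4-chlorophenyl member, 16.6 kcal/mol as that of the (methoxycarbonyl)methyl member; the 4-chlorophenyl member's reaction energy is the lower of the two, by 1.8 kcal/mol. For the reaction energy in free energy the calculation returns 1.1 kcal/mol for the 4-chlorophenyl member and 1.9 kcal/mol for the (methoxycarbonyl)methyl member: too close to call, the difference being 0.8 kcal/mol. Subtracting the 4-chlorophenyl member's reaction energy from the (methoxycarbonyl)methyl member's gives the energy of a formal exchange: the (methoxycarbonyl)methyl member's reaction forwards, the 4-chlorophenyl member's backwards. The step from electronic energy to free energy changes the reaction energy of the 4-chlorophenyl member by -13.7 kcal/mol and that of the (methoxycarbonyl)methyl member by -14.7 kcal/mol; with its sign, the difference is +1.8 kcal/mol before and +0.8 kcal/mol after the change, 1.0 kcal/mol apart. In this class, where 189 pairs of 157 reactions are counted, by size, reaction energies shift by 14.0 kcal/mol in the median and differences change by 0.2 kcal/mol; eight in ten differences change by no more than 0.5 kcal/mol; a lower member is named in electronic energy in 50 pairs; in free energy that member stays lower in 43, gives way in none, and the call is too close in 7; this pair is part of that count. If the pair is a new one of this class, carry the difference in electronic energy over unchanged; eight times out of ten the difference in free energy lies within 0.5 kcal/mol of that; the ranking is kept in 43 of 50 ranked pairs; for a single reaction energy the median shift is 14.0 kcal/mol, two times the difference's 0.2 kcal/mol or more; whether the harmonic treatment is right in itself, these counts do not say. This pair's own difference changes by 1.0 kcal/mol between the two settings, outside the rule's 0.5 kcal/mol; the 4-chlorophenyl member lies lower in electronic energy, while in free energy no lower member can be named.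

How often such an estimate holds was counted on some computed cases of the class; for further cases it may hold less often.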